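The question asks which bonds change in `CCO[C@:5]1(C)[CH:6]=[CH:1][O:2]1>>CCO/[C:5](C)=[CH:6]/[CH:1]=[O:2]` and what barrier the calculation gives for this step.

C5 carries an ethoxy group, bonded through its oxygen, and a methyl group, and it bears no hydrogen. Its two other neighbours are O2 and C6. C6 and C1 each bear one hydrogen and share the only double bond of the reactant. C1 is bonded to O2, which closes the ring. The reactant is thus a four-membered ring of one oxygen and three carbons, and one of those carbons, C5, is saturated and is a stereocentre as drawn.

Now set the two sides next to each other. The product has no ring: it is an open chain that runs from C5 through C6 and C1 to a terminal O2. C5 and O2 are joined on the left side only, so O2-C5 breaks. Every other pair of atoms bonded in the product is bonded in the reactant too, so no new connection appears. The remaining changes are changes of bond order. C6-C5 rises to a double bond. C1-O2 rises to a double bond. C1-C6 drops to a single bond. Counting bonds at each atom closes the books: each carbon still has four bonds and O2 has two. Neither the ethoxy group nor the methyl group changes a bond of its own. C1 and O2 make up the aldehyde end of the product, and C5 now carries its two groups on a double bond, drawn with the ethoxy oxygen and C1 on opposite sides. The step is therefore a ring opening with one bond broken and three bonds changed in order, all of them among the ring atoms.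

Each number in a solvent rests on single points at the gas-phase geometries, in electronic energy at B3LYP-D3(BJ)/def2-SVP, and is set against the gas phase; the barrier is counted from the minimum at the reactant end of the path; up to 0.5 kcal/mol counts as about the same. The calculation gives this ring opening a barrier of 8.9 kcal/mol in the gas phase. The conductor-like model lowers the barrier by 2.4 kcal/mol in acetonitrile and lowers it by 1.2 kcal/mol in toluene. SMD lowers the barrier by 2.0 kcal/mol in acetonitrile and lowers it by 0.9 kcal/mol in toluene. The conductor-like model and SMD lie within 0.5 kcal/mol of each other in the barrier, for each solvent. Charges are IAO charges. The labelled atoms are the atoms of the drawn ring, O2, C1, C6 and C5: at them O2-C5 breaks, C1-O2 rises to a double bond, C6-C5 rises to a double bond and C1-C6 drops to a single bond. At the transition state the labelled atoms bear 0.29 e more charge, signs aside, than at the reactant end of the path. In every 100 steps computed alike whose labelled atoms bear over 0.10 e more charge, signs aside, at the transition state, acetonitrile in the conductor-like model lowers the barrier in 64, raises it in 15 and leaves it about the same in 21: this step belongs to the 64 with the lower barrier; in SMD acetonitrile lowers this step's barrier.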